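Two bonds are at stake in `O=C([O-])c1ccc([S@+:4](Cc2ccc(Cl)cc2)[O-:9])cn1.[Br:7][CH2:2]C=C>>C=C[CH2:2][O:9][S@@+:4](Cc1ccc(Cl)cc1)c1ccc(C(=O)[O-])nc1.[Br-:7]`: O9-C2 forms and C2-Br7 breaks. The step is a substitution of halide by an anion. Read off the drawing, O9 is bonded to S4 of the substrate and carries a formal negative charge, S4 carries a formal positive one, and C2 is the methylene carbon of the allyl bromide. In the product O9 is bonded to both S4 and C2, and Br7 stands alone as bromide.

A careful reader asks what has to be known before any barrier can be quoted. Which kind of energy is meant? From which zero is it counted? How far apart do the answers lie?

The barest choice comes first: barriers count from the separate molecules, as gas-phase electronic energy, save where noted. The neural network potential OrbMol v2 provided the energies and coordinates. With those terms fixed, the substrate and the allyl bromide meet a barrier of 21.9 kcal/mol, in electronic energy, above the separated molecules. The barrier belongs to one starting conformer.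

Can that number stand for the step as a whole? Electronic energy holds no vibrations. What happens to the number once they are counted, up to free energy? The treatment of low modes after Grimme gives each vibration an entropy between that of a harmonic oscillator and that of a free rotor, closer to the rotor the softer the vibration, while zero-point energy and enthalpy stay harmonic. The barrier counted from the isolated molecules grows by 12.8 kcal/mol once free energy (298 K, 1 atm, low modes after Grimme) is used instead of electronic energy. The saddle point now stands at a barrier of 34.7 kcal/mol, in free energy, above the separate molecules.

Two zeros stand open for a pair of partners. Which one does a quoted number use, and how much hangs on it? From the partners' complex the electronic barrier is 7.1 kcal/mol higher than from the isolated molecules. The number itself is a barrier of 29.0 kcal/mol, in electronic energy, above the two partners' complex. Its free-energy counterpart is a barrier of 29.6 kcal/mol, in free energy, above the partners' complex. The potential approximates ωB97M-V in def2-TZVPD.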